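Bonds to settle in `COC[c:2]1[n:1][n:7](C)[c:4](=O)[o:6]1>>COC[C:2]#[N+:1][N-:7]C.O=[C:4]=[O:6]`: C2-O6 and N7-C4 break, and the drawing marks none as forming. As drawn, from left to right, this step is a loss of carbon dioxide from a 1,3,4-oxadiazol-2(3H)-one to a nitrile imine. The reactant, `COC[c:2]1[n:1][n:7](C)[c:4](=O)[o:6]1`, is a five-membered ring, and reading round it gives C2, N1, N7, C4, O6, then back to C2. As for substituents, C2 carries a methoxymethyl group through its methylene carbon, N7 carries a methyl group, and C4 carries an unlabelled carbonyl oxygen outside the ring. Cutting the two bonds splits the ring into two fragments: C2, N1 and N7 on one side, C4 and O6 on the other. The fragment with N1 and N7 is the nitrile imine `C[N-:7][N+:1]#[C:2]COC`, an open chain. In it C2-N1 is drawn as a triple bond, N1 bears a formal positive charge, and N7, bonded to N1 and its methyl group, bears a formal negative charge. The other fragment is `O=[C:4]=[O:6]`, carbon dioxide, with C4 bonded to O6 and the carbonyl oxygen. C4-O6 rises to a double bond. Every structure stays as optimised in the gas phase; a solvent model changes the energy alone; all barriers rest on electronic energies from B3LYP-D3(BJ)/def2-SVP; as its zero a barrier has the reactant at its lowest located minimum. For this step a barrier of 52.5 kcal/mol in the gas phase stands beside one of 50.9 kcal/mol in a conductor-like polarizable continuum model of toluene, and the shift is -1.6 kcal/mol. Taking the 111 counted steps of the class together, the shifts centre on a median of -2.1 kcal/mol, with eight of ten inside -2.8 kcal/mol to -1.4 kcal/mol; this step is one of the counted; it lies within that span. Should a further step of the class come up, the barrier in the gas phase less 2.1 kcal/mol serves as the estimate of the one in the conductor-like model of toluene, in most cases within 0.7 kcal/mol (so far does the span reach from its median); the margin is as wide as the shift scatters in the class and says nothing of a model's accuracy. Carried out on this step, the rule gives 52.5 kcal/mol less 2.1 kcal/mol, that is 50.4 kcal/mol; the calculation in the conductor-like model of toluene gives 50.9 kcal/mol; the gap, 0.5 kcal/mol, lies inside the margin; the barrier in the gas phase, left as it is, lies 1.6 kcal/mol from the value computed in the conductor-like model of toluene.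

How often such an estimate holds was counted on some computed cases of the class; for further cases it may hold less often.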